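The bonds to make in `FC(F)[C:2]#[N+:4][S-:3].COC[C:7](c1ncco1)=[O:6]>>COC[C@@:7]1(c2ncco2)[S:3][N:4]=[C:2](C(F)F)[O:6]1` are C2-O6 and S3-C7, and no atom has to be cut loose from a partner. As drawn, from left to right, this step is a 1,3-dipolar cycloaddition of a nitrile sulfide to a carbonyl group.

On the left stand two molecules. The nitrile sulfide `FC(F)[C:2]#[N+:4][S-:3]` is a chain of C2, N4 and S3, with C2-N4 drawn as a triple bond, a formal plus charge on N4 and a formal minus charge on S3. C2 carries a difluoromethyl group. The ketone `COC[C:7](=[O:6])c1ncco1` has its carbonyl group at C7 and O6. C7 carries a methoxymethyl group, joined through its methylene carbon, and an oxazole ring, joined through the ring carbon between the ring nitrogen and the ring oxygen.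

On the right stands one molecule, `COC[C@:7]1(c2ncco2)[O:6][C:2](C(F)F)=[N:4][S:3]1`, drawn with no formal charges. Its core is a five-membered ring of one oxygen, one sulfur, one nitrogen and two carbons. In that ring, O6 bridges C2 and C7, and S3 bridges N4 and C7. O6-C7 drops to a single bond. C2-N4 is drawn as a double bond on this side. C7 now has four different neighbours: O6, S3, the methylene carbon of the methoxymethyl group and the oxazole carbon. It is a stereocentre, and the product is drawn as one of its two mirror forms. C2 carries O6, N4 and the difluoromethyl group.

One set of geometries, optimised at B3LYP-D3(BJ)/def2-SVP, serves both levels; electronic energies in the gas phase are used throughout; by reaction energy is meant the difference between the separate, relaxed molecules of the two sides. This step's reaction energy reads -28.5 kcal/mol at B3LYP/def2-SVP and -36.0 kcal/mol at B3LYP-D3(BJ)/def2-SVP, a shift of -7.5 kcal/mol. Over 63 counted steps of this class, shifts run from -9.4 kcal/mol to -5.6 kcal/mol in eight cases of ten, with a median of -7.3 kcal/mol; this step is among those counted and lies inside that span. Given a further step of the class, take 7.3 kcal/mol off the value at B3LYP/def2-SVP, and the result estimates that step's reaction energy at B3LYP-D3(BJ)/def2-SVP, usually to within 2.1 kcal/mol (how far that span reaches from its median); what the margin covers is the shift's spread among the counted steps, not the error of either level. This step by the rule: -28.5 kcal/mol less 7.3 kcal/mol comes to -35.8 kcal/mol; at B3LYP-D3(BJ)/def2-SVP the calculation gives -36.0 kcal/mol, 0.2 kcal/mol away, inside the margin.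

How often such an estimate holds was counted on some computed cases of the class; for further cases it may hold less often.

This step's reaction energy is better taken from ωB97M-V/def2-TZVP, which on the same geometries gives -45.2 kcal/mol.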